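`Cc1ccc([S:8](=O)(=O)[N:5]2[CH2:1][CH2:6][N:2]([c:3]3nc(-c4ccc(C)s4)nc4ccccc43)[CH2:4][CH2:7]2)cc1`

Every bond survives this step, and start and end share one drawing: the tolyl sulfonyl group stays on the ring nitrogen N5, and the quinazoline with its methylthiophene stays on the ring nitrogen N2. The structure is this: `Cc1ccc([S:8](=O)(=O)[N:5]2[CH2:1][CH2:6][N:2]([c:3]3nc(-c4ccc(C)s4)nc4ccccc43)[CH2:4][CH2:7]2)cc1` The moving part is the saturated ring C4-C7-N5-C1-C6-N2, with N5 and N2 facing each other across it. What happens here is a piperazine ring leaving its chair. S8 on N5 is equatorial and C3 on N2 is axial in the starting chair.

The forecaster began from the plain piperazine, where leaving a chair means crossing a half-chair-like crest with eclipsed ring bonds, and reasoned that two features here should cut both the barrier and the end energy. First, it judged the starting chair to be a poor one: the quinazoline on N2 suffers crowding from axial hydrogens, the peri hydrogen of the fused benzo ring presses on the piperazine, and the axial attachment hampers overlap of the N2 lone pair with the electron-poor heteroaromatic ring. It reasoned that as the ring twists, N2 can move toward a planar, conjugated geometry while the aryl group swings pseudo-equatorial, recovering strain and resonance and paying back part of the torsional cost. Second, it took the sulfonyl group to leave N5 flattened and easily deformed, so that the crest should gather its distortion at this softer end. It counted the tolyl group, which simply rotates away, and the remote methylthiophene as contributing little. Its forecast was a barrier a little below that of the parent ring and a twist-boat only modestly above the strained start, still uphill because the eclipsing is not fully repaid.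

From the chair the ring goes over to a boat-like form. Barriers are gas-phase electronic energies above the starting form. OrbMol v2 mimics ωB97M-V/def2-TZVPD; it is a neural network potential and no DFT calculation; only one starting conformer was followed. The calculation gives a barrier of 5.1 kcal/mol, alongside a barrier of 6.3 kcal/mol for the way back. The end lies 1.2 kcal/mol below the start. The geometry is read first at the nitrogens, then over the whole ring. In the chair the angle sum at N5 is about 340°, at the transition state 357°, in the boat-like form about 355°. The total of the bond angles around N2 reads 350° at the transition state, against about 340° in the chair and about 355° in the boat-like form. The ring's puckering amplitude goes from 0.55 Å in the chair to 0.55 Å at the transition state and to 0.71 Å in the boat-like form. Set against the forecast, the guess for the barrier, 8.0 kcal/mol, lay 2.9 kcal/mol too high. For end minus start the guess was 3.0 kcal/mol, 4.2 kcal/mol too high. Other ways out of this chair, and the other chair, were not computed.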